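In `[CH3:9][OH:7].CCC[N:6]=[C:8](C)C>>[CH2:9]=[O:7].CCC[NH:6][CH:8](C)C` the carbon C9 carries H9 and the oxygen O7, and O7 carries H7. C8 bears two methyl groups and a double bond to N6, and N6 bears a propyl chain. Two bonds must form, H9-C8 and H7-N6, and two must break, H9-C9 and O7-H7. C9-O7 rises to a double bond and C8-N6 drops to a single bond.

The step drawn here, read from left to right, is an uncatalysed transfer of two hydrogens from an alcohol to an imine.

From these structures the forecaster pictured one proton and one hydride moving. The forecaster thought that H7 would pass between two heteroatoms at little cost. It expected the shift of H9 from C9 to C8 to be the expensive event. That shift would break a carbon-hydrogen bond and would end on a carbon carrying two methyl groups. The forecaster concluded that H7 would sit largely on N6 before H9 reached its midpoint. H7 on N6 would make C8 more electrophilic and O7 more alkoxide-like. H7-N6 should therefore change before H9-C9. The forecaster expected a central transition state even so. The forecaster reasoned that no intermediate would lie between the two events, so the path should run in one stage. The forecaster expected the lack of any metal or acid catalyst to show in the barrier.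

Does the path stop at an intermediate between the two hydrogen moves? The blind forecast that the path would run in one stage holds: the path runs in one stage.

Unless something else is named, an energy here is an electronic energy at B3LYP-D3(BJ)/def2-SVP in the gas phase, and a barrier is counted from the complex of the two partners. By bond order is meant the Wiberg bond order in the IAO basis.

Where does the transition state lie? The transition state comes at 38% of the stretch of the path in which the bonds change. Bond orders offer a second gauge of that place. The blind forecast that the transition state would be central holds: the four forming and breaking bonds have made 54% of their change in bond order at the transition state, on average: by that measure (under 40% early, over 60% late) it is central; where it lies on the way, in per cent of the stretch, is another measure.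

How high is this saddle? The climb to the transition state comes out as a barrier of 38.4 kcal/mol in electronic energy above the complex of the two partners at ωB97M-V/def2-TZVP//B3LYP-D3(BJ)/def2-SVP in the gas phase. On the path's own energies the same climb is a barrier of 33.5 kcal/mol in electronic energy above the complex of the two partners at B3LYP-D3(BJ)/def2-SVP in the gas phase. The blind forecast of 38.0 kcal/mol for the barrier in electronic energy above the complex of the two partners at B3LYP-D3(BJ)/def2-SVP in the gas phase was 4.5 kcal/mol too high.

In what sequence do the hydrogens change their partners? The blind forecast that H7-N6 would change before H9-C9 along the path holds: along the path H7-N6 changes before H9-C9. Between the bonds that form, along the path H9-C8 lags behind H7-N6. Between the bonds that break, along the path H9-C9 lags behind O7-H7.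

H9 is the atom to watch next, with its bonds to C9 and C8. At 50% of the stretch of the path in which the bonds change the electronic energy at B3LYP-D3(BJ)/def2-SVP in the gas phase is 30.1 kcal/mol above the complex of the two partners, with H9-C8 at 1.33 Å (bond order 0.55), H7-N6 at 1.05 Å (0.77), H9-C9 at 1.46 Å (0.36), O7-H7 at 1.61 Å (0.12).

Then H7-N6 and H9-C8 are the bonds to look at. At 96% of that stretch the energy is 16.2 kcal/mol, with H9-C8 at 1.13 Å (bond order 0.83), H7-N6 at 1.02 Å (0.88), H9-C9 at 1.84 Å (0.08), O7-H7 at 1.99 Å (0.03). At 96% of that stretch the path is not yet at its end: the energy there lies 6.2 kcal/mol above the minimum at the product end of the path. The calculation gives a reaction energy of 10.0 kcal/mol in electronic energy between the minima at the two ends of the path at B3LYP-D3(BJ)/def2-SVP in the gas phase.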